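`O=[C:2]=[CH:4]Cl.CO[C:9](OC)=[CH2:6]`

A chlorine atom and a hydrogen sit on C4 of the ketene, next to the carbonyl carbon C2, and two methoxy groups sit on C9 of the alkene, next to the methylene end C6, in the reaction `O=[C:2]=[CH:4]Cl.CO[C:9](OC)=[CH2:6]>>CO[C:9]1(OC)[C:2](=O)[C@H:4](Cl)[CH2:6]1`. The step drawn here, read from left to right, is a [2+2] cycloaddition of a ketene with an alkene to a cyclobutanone. In the ketene `O=[C:2]=[CH:4]Cl`, C2 bears two double bonds, one to oxygen and one to C4. The alkene `[CH2:6]=[C:9](OC)OC` has one carbon-carbon double bond, C9-C6, and each methoxy oxygen joins C9 to a methyl group. The product `CO[C:9]1(OC)[CH2:6][C@@H:4](Cl)[C:2]1=O` is one molecule with a ring of four carbons, and its ketone carbon is C2. Two bonds form, each joining a carbon of the ketene to a carbon of the alkene. C2-C9 is a new bond between the ketone carbon and the carbon with the two methoxy groups, and C4-C6 is a new bond between the chlorine-bearing carbon and the methylene carbon. No pair of atoms comes apart: C4-C2 drops to a single bond, and C9-C6 drops to a single bond. C4 now holds four different substituents, and the product is drawn with one defined configuration at that carbon. By reaction energy is meant the difference between the separate, relaxed molecules of the two sides; the geometries come from B3LYP-D3(BJ)/def2-SVP and stay the same at both levels; electronic energies in the gas phase are used throughout. At B3LYP/def2-SVP this step's reaction energy is -23.4 kcal/mol; at B3LYP-D3(BJ)/def2-SVP it is -29.7 kcal/mol: the reaction energy shifts by -6.3 kcal/mol. For this class (85 counted steps), the median shift is -6.2 kcal/mol and eight of ten fall between -7.5 kcal/mol and -5.0 kcal/mol; among those counted, this step lies inside that span. On a further step of the class, the estimate of the reaction energy at B3LYP-D3(BJ)/def2-SVP is the value at B3LYP/def2-SVP less 6.2 kcal/mol; 1.3 kcal/mol is the margin, that span's farthest reach from its median; it is the shift's spread that the margin measures: how near either level comes to the true value is another matter. Applied to this step, the rule turns -23.4 kcal/mol into -29.6 kcal/mol (less 6.2 kcal/mol), where B3LYP-D3(BJ)/def2-SVP gives -29.7 kcal/mol; the two values lie 0.1 kcal/mol apart, inside the margin.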